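I start with the drawing: `c1cc(ccc1)C[CH:5][C@H]1COC(=O)N1.O(C)C(=O)[CH:6]=[CH2:1]>>c1ccccc1C[C@H:5]([C@@H]1NC(OC1)=O)[CH2:1][CH:6]C(OC)=O`. C5 is a radical carbon. It carries one hydrogen, the benzyl group and a carbon of the five-membered carbamate ring, and that ring carbon also holds the ring nitrogen. C1 is a methylene end. Its neighbour C6 bears the ester group. One bond has to form, C5-C1, and C1-C6 becomes single.

What happens here is an addition of a carbon radical to an alkene that bears an acceptor group.

The forecaster reasoned that C5 would be a fairly nucleophilic radical. It thought the acrylate would be a good polar match for that radical. The forecaster assumed that the nearby ring nitrogen would reduce that nucleophilicity slightly. The forecaster expected a strongly exothermic step and an early transition state with a long forming bond. The partners should bind each other before attack, and the forecaster argued that the attacking geometry would lose part of that binding. That loss should raise the barrier.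

Now the calculated pictures. I take the alkene bond as my yardstick, with C1-C6 at 1.33 Å at the reactant end and C1-C6 measuring 1.35 Å at the saddle. Next I want the new bond. The computed structure has C5-C1 measuring 2.34 Å in the transition structure. The guess of 2.29 Å for C5-C1 came out 0.05 Å too short. Then I look at the product, with C5-C1 at 1.55 Å in the path's last minimum and C1-C6 measuring 1.48 Å at the product end.

I turn to the energy. The neural network potential OrbMol v2 supplied the energies and structures. The measure is gas-phase electronic energy, from the complex of both partners. How high is the step? The calculation gives a barrier of 5.5 kcal/mol. The blind guess of 8.5 kcal/mol for the barrier ended up 3.0 kcal/mol too high. And where does the step come out? I read a reaction energy of -26.2 kcal/mol between the two end minima. Only one starting conformer and arrangement of the partners was followed. The potential was fitted to ωB97M-V in def2-TZVPD.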